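At the reactant end of the path, the two molecules stand as drawn on the left of the reaction: `COC[C:7]#[N+:6][S-:3].FC(F)(F)[N:1]=[CH2:5]>>COC[C:7]1=[N:6][S:3][CH2:5][N:1]1C(F)(F)F`. As drawn, from left to right, this step is a 1,3-dipolar cycloaddition of a nitrile sulfide to an imine. In the nitrile sulfide, C7 bears a methoxymethyl group and is triply bonded to N6; N6 carries the formal positive charge, and S3, bonded to N6, carries the formal negative one. In the imine, N1 bears a trifluoromethyl group and is doubly bonded to C5, a methylene end.

Two bonds form in the drawing, C7-N1 and S3-C5. N1-C5 drops to a single bond. C7-N6, triple on the left, stands double on the right. The product as drawn carries no formal charges. The drawing alone settles neither the height of the barrier nor the place of the transition state on the path; both are matters for the calculation, and this discussion claims only what that calculation shows. The product holds a five-membered ring. In it, S3 stands between N6 and C5, and N1 stands between C7 and C5. The methoxymethyl group on C7 and the trifluoromethyl group on N1 keep their places at both ends.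

For the energies, what follows is electronic energy at B3LYP-D3(BJ)/def2-SVP in the gas phase, with each barrier counted from the complex of the two partners, wherever nothing else is named. For the bonds, by bond order is meant the Wiberg bond order in the IAO basis, by charge the IAO charge. The two contacts to look at on the way are C7-N1 and S3-C5. 1% of the way along the stretch of the path in which the bonds change, the electronic energy at B3LYP-D3(BJ)/def2-SVP in the gas phase lies 2.9 kcal/mol above the complex of the two partners; C7-N1 measures 2.73 Å (bond order 0.04), S3-C5 measures 2.85 Å (0.14).

Where does the transition state lie? 44% of the stretch of the path in which the bonds change lies before the transition state. How high does it stand? The calculation finds a barrier of 7.8 kcal/mol above the complex of the two partners, in electronic energy at B3LYP-D3(BJ)/def2-SVP in the gas phase. Beside it stands a barrier of 9.3 kcal/mol above the complex of the two partners, in electronic energy at ωB97M-V/def2-TZVP//B3LYP-D3(BJ)/def2-SVP in the gas phase. How far have the forming bonds come there? At the transition state the two forming bonds stand, on average, at 31% of their change in bond order; under 40% counts as early and over 60% as late, so it is early; the per cent of the stretch measures something else, the place on the way. Along the path the bonds change in one stage.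

On the product side of the transition state, C7-N1 and S3-C5 are again the bonds to look at. 75% of the way along the stretch of the path in which the bonds change, the electronic energy at B3LYP-D3(BJ)/def2-SVP in the gas phase lies 5.4 kcal/mol below the complex of the two partners; C7-N1 measures 1.75 Å (bond order 0.72), S3-C5 measures 2.21 Å (0.75). The point at 75% of that stretch is not the path's end: its energy stands 23.4 kcal/mol above the minimum at the product end of the path. The step carries a -28.8 kcal/mol reaction energy between the minima at the two ends of the path, in electronic energy at B3LYP-D3(BJ)/def2-SVP in the gas phase.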